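Take the bonds that have to change in `C[C:9](=O)[O:3][N-:7][C:2](=[O:1])[C:6]1(c2ccc(Cl)cc2)CC1>>C[C:9](=O)[O-:3].Clc1ccc([C:6]2([N:7]=[C:2]=[O:1])CC2)cc1`: C6-N7 forms, while C6-C2 and N7-O3 break. Read the left side slowly with me. N7 carries the negative charge and holds two bonds, one to C2 and one to O3. O3 belongs to the acetate part, bonded to the carbonyl carbon C9. C2 is the other carbonyl carbon, double-bonded to O1, and it hangs on C6. What is C6? It is a ring carbon bearing the chlorophenyl group. That ring has three members. Now read the right side. N7 sits between C6 and C2, and C2-N7 rises to a double bond. O3 has gone off with C9 and carries the negative charge as part of the carboxylate ion. So C6 trades C2 for N7 as its partner, and it keeps its ring and its chlorophenyl group.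

As drawn, from left to right, this step is a Lossen rearrangement of an O-acyl hydroxamate anion to an isocyanate and a carboxylate ion.

The drawing leaves three questions open. How high is the barrier? From which starting point do you count it? Does the height stay put when you swap the level, or the medium?

The setting, unless another is named: electronic energy, ωB97M-V/def2-TZVP//B3LYP-D3(BJ)/ma-def2-SVP (with p functions on hydrogen), a conductor-like polarizable continuum model of water, with a barrier measured from the reactant at its lowest located minimum; the geometries were optimised in that medium too.

So how high is it? The saddle point carries a 29.5 kcal/mol barrier at ωB97M-V/def2-TZVP//B3LYP-D3(BJ)/ma-def2-SVP (with p functions on hydrogen) in a conductor-like polarizable continuum model of water, in electronic energy, above the reactant at its lowest located minimum.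

Now the starting point. The path has a minimum of its own at its reactant end, and you can count from there as well. Taken from that end, the same saddle point carries a 29.2 kcal/mol barrier at ωB97M-V/def2-TZVP//B3LYP-D3(BJ)/ma-def2-SVP (with p functions on hydrogen) in a conductor-like polarizable continuum model of water, in electronic energy, above the minimum at the reactant end of the path.

What about the level? Keep the structures and swap the energy method. In the calculation, one set of structures, the saddle point and the minima on both sides as optimised at B3LYP-D3(BJ)/ma-def2-SVP (with p functions on hydrogen), gives a barrier in electronic energy above the reactant at its lowest located minimum in a conductor-like polarizable continuum model of water of 25.2 kcal/mol at B3LYP-D3(BJ)/ma-def2-SVP (with p functions on hydrogen), 30.5 kcal/mol at M06-2X/def2-TZVP, 27.3 kcal/mol at PBE0-D3(BJ)/def2-TZVP, 28.6 kcal/mol at ωB97X-D/def2-TZVP and 29.5 kcal/mol at ωB97M-V/def2-TZVP.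

And the medium? Take three of them in turn, beginning with the first continuum model. Going from the gas phase to a conductor-like polarizable continuum model of dichloromethane at B3LYP-D3(BJ)/ma-def2-SVP (with p functions on hydrogen), both on the geometries optimised in a conductor-like polarizable continuum model of water, in electronic energy, lowers the barrier, counted from the reactant at its lowest located minimum, by 2.8 kcal/mol. Next comes the second one. Going from the gas phase to a conductor-like polarizable continuum model of acetonitrile at B3LYP-D3(BJ)/ma-def2-SVP (with p functions on hydrogen), both on the geometries optimised in a conductor-like polarizable continuum model of water, in electronic energy, lowers the barrier, counted from the reactant at its lowest located minimum, by 3.3 kcal/mol. The third one completes the set. Going from the gas phase to a conductor-like polarizable continuum model of water at B3LYP-D3(BJ)/ma-def2-SVP (with p functions on hydrogen), both on the geometries optimised in a conductor-like polarizable continuum model of water, in electronic energy, lowers the barrier, counted from the reactant at its lowest located minimum, by 3.4 kcal/mol.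

Where does the step lead?

The step has a -27.9 kcal/mol reaction energy at ωB97M-V/def2-TZVP//B3LYP-D3(BJ)/ma-def2-SVP (with p functions on hydrogen) in a conductor-like polarizable continuum model of water, in electronic energy, between the minima at the two ends of the path. The step also has a -32.9 kcal/mol reaction energy at B3LYP-D3(BJ)/ma-def2-SVP (with p functions on hydrogen) in a conductor-like polarizable continuum model of water, in electronic energy, between the minima at the two ends of the path.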